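Bonds to make and break in `CCOC(=O)/[C:2]([C:7](C)=[O:8])=[C:5](\C)[CH3:9]>>CCOC(=O)/[C:2](=[C:7](\C)[OH:8])[C:5](C)=[CH2:9]`: H9-O8 forms and H9-C9 breaks. Reading the labels, C9 is a methyl carbon on C5, C5 is double-bonded to C2, and C2 carries the ester group plus the acetyl carbon C7 with its oxygen O8. So the hydrogen has to travel from that methyl carbon across to the carbonyl oxygen. The skeleton between them is redrawn in the same step: C9-C5 rises to a double bond, C2-C7 rises to a double bond, C5-C2 drops to a single bond and C7-O8 drops to a single bond. On the product side, C9 is a methylene end on C5 and O8 carries the former H9.

As drawn, from left to right, this step is a [1,5] sigmatropic shift of hydrogen from a methyl group, cis to the carbonyl group, to the oxygen of an enone or enal, giving a dienol.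

Note to self: the saddle point and the minima on both sides were optimised at B3LYP-D3(BJ)/def2-SVP, and each other level below is a single-point energy on those geometries. What I want from this step: how high is the barrier at the geometry's own level, what do the other levels give for this same saddle point, and what does each give for the reaction energy?

Barriers are counted from the reactant at its lowest located minimum; unless something else is named they are given in electronic energy, in the gas phase, at B3LYP-D3(BJ)/def2-SVP. For this hydrogen shift, the calculation has a barrier in electronic energy above the reactant at its lowest located minimum at B3LYP-D3(BJ)/def2-SVP in the gas phase that comes to 22.4 kcal/mol. Staying on the same basis set, I note a barrier in electronic energy above the reactant at its lowest located minimum at B3LYP/def2-SVP//B3LYP-D3(BJ)/def2-SVP in the gas phase that comes to 22.6 kcal/mol, and then a barrier in electronic energy above the reactant at its lowest located minimum at PBE0-D3(BJ)/def2-SVP//B3LYP-D3(BJ)/def2-SVP in the gas phase that comes to 20.7 kcal/mol. On the other basis set come a barrier in electronic energy above the reactant at its lowest located minimum at ωB97M-V/def2-TZVP//B3LYP-D3(BJ)/def2-SVP in the gas phase that comes to 27.0 kcal/mol, and a barrier in electronic energy above the reactant at its lowest located minimum at ωB97X-D/def2-TZVP//B3LYP-D3(BJ)/def2-SVP in the gas phase that comes to 27.0 kcal/mol.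

Now the reaction energies, in the same order of levels. The geometry's own level gives a reaction energy in electronic energy between the separate, relaxed molecules of the two sides at B3LYP-D3(BJ)/def2-SVP in the gas phase that comes to 5.2 kcal/mol. Alongside it I write down a reaction energy in electronic energy between the separate, relaxed molecules of the two sides at B3LYP/def2-SVP//B3LYP-D3(BJ)/def2-SVP in the gas phase that comes to 5.4 kcal/mol, and a reaction energy in electronic energy between the separate, relaxed molecules of the two sides at PBE0-D3(BJ)/def2-SVP//B3LYP-D3(BJ)/def2-SVP in the gas phase that comes to 4.3 kcal/mol. On the other basis set stand a reaction energy in electronic energy between the separate, relaxed molecules of the two sides at ωB97M-V/def2-TZVP//B3LYP-D3(BJ)/def2-SVP in the gas phase that comes to 5.3 kcal/mol, and a reaction energy in electronic energy between the separate, relaxed molecules of the two sides at ωB97X-D/def2-TZVP//B3LYP-D3(BJ)/def2-SVP in the gas phase that comes to 6.0 kcal/mol.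

Last come the shifts of the barrier against the geometry's own level, taken one at a time. To begin with the dispersion term: at B3LYP-D3(BJ)/def2-SVP, in electronic energy, the D3(BJ) dispersion term moves the barrier, counted from the reactant at its lowest located minimum, by 0.2 kcal/mol, which counts as about the same. Then, on the same basis set, going from B3LYP-D3(BJ)/def2-SVP to PBE0-D3(BJ)/def2-SVP//B3LYP-D3(BJ)/def2-SVP, in electronic energy in the gas phase, lowers the barrier, counted from the reactant at its lowest located minimum, by 1.7 kcal/mol. For the other basis set, going from B3LYP-D3(BJ)/def2-SVP to ωB97M-V/def2-TZVP//B3LYP-D3(BJ)/def2-SVP, in electronic energy in the gas phase, raises the barrier, counted from the reactant at its lowest located minimum, by 4.6 kcal/mol. And to close my notes on this saddle point, going from B3LYP-D3(BJ)/def2-SVP to ωB97X-D/def2-TZVP//B3LYP-D3(BJ)/def2-SVP, in electronic energy in the gas phase, raises the barrier, counted from the reactant at its lowest located minimum, by 4.6 kcal/mol.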